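`F[C:6]1=[CH:2][CH:3]=[CH:4][C@H:7]1[SiH3:5]>>F[C@:6]1([SiH3:5])[CH:2]=[CH:3][CH:4]=[CH:7]1`

`FC(F)(F)[C:6]1=[CH:2][CH:3]=[CH:4][C@H:7]1[SiH3:5]>>FC(F)(F)[C@:6]1([SiH3:5])[CH:2]=[CH:3][CH:4]=[CH:7]1`

The two reactions drawn here belong to one class: read from left to right, each is a [1,5]-sigmatropic shift of a silyl group around a cyclopentadiene ring.

One group separates the two reactions: C6 bears a fluorine atom in the fluoro member and a trifluoromethyl group in the trifluoromethyl member, and the rest of the two drawings is identical. Each reactant is a cyclopentadiene with a five-membered carbon ring. That ring runs from C6 through C2, C3, C4 and C7 back to C6. C6-C2 and C3-C4 are drawn as double bonds, and C7 is the saturated ring carbon, holding one hydrogen and the silyl group, whose silicon is Si5. In both members the Si5-C7 bond breaks and the Si5-C6 bond forms in the same step. Within the ring, C7-C4 and C2-C3 rise to double bonds, while C6-C2 and C3-C4 drop to single bonds. The changed group sits directly on C6, the atom that receives the silyl group; C7, the atom that gives it up, is the ring neighbour of C6. Each product is again a cyclopentadiene, with C6 as its saturated ring carbon, holding the silyl group and the changed group, and with C7 carrying its one hydrogen.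

Which barrier is the lower is said only for gaps over 1.0 kcal/mol; the barriers are told at B3LYP-D3(BJ)/def2-SVP, in the gas phase, all of them; no structure is optimised anew for the other kind of energy: geometries and harmonic frequencies are those of B3LYP-D3(BJ)/def2-SVP; the zero of both barriers is the reactant at its lowest located minimum; for the free energies every molecule counts as an ideal gas at 1 atm and 298.15 K.

The fluoro member comes to a barrier of 19.8 kcal/mol in electronic energy, the trifluoromethyl member to one of 15.5 kcal/mol; the trifluoromethyl member's is the lower by 4.3 kcal/mol.

The fluoro member's barrier stands at 20.1 kcal/mol and the trifluoromethyl member's at 16.3 kcal/mol in free energy; the gap is 3.8 kcal/mol, and the lower barrier is the trifluoromethyl member's.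

With the change of the kind of energy the fluoro member's barrier moves by +0.3 kcal/mol and the trifluoromethyl member's by +0.8 kcal/mol; the gap between the two, counted as the trifluoromethyl member's barrier less the fluoro member's, changes from -4.3 kcal/mol to -3.8 kcal/mol, by 0.5 kcal/mol.

Among 132 counted pairs that 107 reactions of the class form, the median size of a barrier's move is 0.5 kcal/mol, that of a gap's move 0.3 kcal/mol; 0.6 kcal/mol or less holds for eight of ten gaps; the order that is called in electronic energy, in 98 pairs, stands in free energy in 93, is turned round in none and is too close to call in 5; this pair is one of those counted.

Where a further pair of the class comes in, carry the gap over from electronic energy to free energy unchanged and allow 0.6 kcal/mol, which covers eight cases of ten; the barriers themselves move somewhat further: 0.5 kcal/mol in the median against 0.3 kcal/mol, less than twice as far; how true the harmonic treatment is lies outside these numbers.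

Here the gap moves by 0.5 kcal/mol and so lies within the 0.6 kcal/mol that eight of ten keep; the pair's order holds: the trifluoromethyl member has the lower barrier in electronic energy and in free energy.

How often such an estimate holds was counted on some computed cases of the class; for further cases it may hold less often.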